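Notes to self on one cycloaddition, `CC(C)[C:2]#[N+:7][O-:3].C[C:6](Cl)=[CH2:4]>>CC(C)[C:2]1=[N:7][O:3][C@:6](C)(Cl)[CH2:4]1`. Start with the groups. In `CC(C)[C:2]#[N+:7][O-:3]` the carbon C2 carries an isopropyl group and is tied to N7, which bears the formal positive charge; O3 at the end bears the negative one. In `C[C:6](Cl)=[CH2:4]` the carbon C4 is a plain methylene end, while C6 holds both a methyl group and a chlorine atom. Two bonds form, C2-C4 and O3-C6, and the reacting atoms make a ring of five atoms at the transition state. In the product `CC(C)[C:2]1=[N:7][O:3][C@:6](C)(Cl)[CH2:4]1` the carbon C6 has four non-hydrogen neighbours.

Before any energies, the blind view from the structures. The forecaster reasoned that the isopropyl group on the dipole would push the barrier up a bit. It thought the chlorine atom would help the interaction between dipole and alkene, while the methyl group at C6 was expected to get in the way. The forecaster concluded that the barrier should sit in the ordinary range for this kind of cycloaddition. For the reaction energy, the forecaster argued that trading two pi bonds for two sigma bonds in an easy ring should release much energy. It expected the chlorine on the new quaternary centre to take some of that release back.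

One definition to have ready for the thermal corrections below. In the treatment of low modes after Grimme, every vibration gets an entropy between the harmonic-oscillator value and the free-rotor value, sliding toward the rotor as the vibration gets softer, while zero-point energy and enthalpy stay harmonic.

Convention for these notes: what follows is electronic energy at ωB97M-V/def2-TZVP on geometries from B3LYP-D3(BJ)/def2-SVP in the gas phase wherever nothing else is named, with each barrier counted from the separated molecules. With that fixed, the saddle point has a barrier in electronic energy above the separated molecules at ωB97M-V/def2-TZVP//B3LYP-D3(BJ)/def2-SVP in the gas phase that comes to 14.6 kcal/mol. The blind forecast of 14.0 kcal/mol for the barrier in electronic energy above the separated molecules at ωB97M-V/def2-TZVP//B3LYP-D3(BJ)/def2-SVP in the gas phase was 0.6 kcal/mol too low, which counts as a hit. On the overall energy change, the blind forecast of -45.0 kcal/mol for the reaction energy in electronic energy between the separate, relaxed molecules of the two sides at ωB97M-V/def2-TZVP//B3LYP-D3(BJ)/def2-SVP in the gas phase was 8.0 kcal/mol too high.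

Now to what is quoted beside that number. Going from electronic energy to electronic energy with zero-point energy at B3LYP-D3(BJ)/def2-SVP in the gas phase moves the barrier, counted from the separated molecules, by 0.7 kcal/mol, which counts as about the same. Going from electronic energy to enthalpy at B3LYP-D3(BJ)/def2-SVP in the gas phase moves the barrier, counted from the separated molecules, by 0.3 kcal/mol, which counts as about the same. Going from electronic energy to free energy (harmonic, 1 atm) at B3LYP-D3(BJ)/def2-SVP in the gas phase raises the barrier, counted from the separated molecules, by 13.1 kcal/mol. Going from electronic energy to free energy (low modes after Grimme, 1 atm) at B3LYP-D3(BJ)/def2-SVP in the gas phase raises the barrier, counted from the separated molecules, by 13.7 kcal/mol. For the other standard state the saddle point has a barrier in free energy (harmonic, 1 M) above the separated molecules at ωB97M-V/def2-TZVP//B3LYP-D3(BJ)/def2-SVP in the gas phase that comes to 25.8 kcal/mol. Beside it stands a barrier in free energy (low modes after Grimme, 1 M) above the separated molecules at ωB97M-V/def2-TZVP//B3LYP-D3(BJ)/def2-SVP in the gas phase that comes to 26.5 kcal/mol.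

Next, same geometries, other levels: the barrier in electronic energy above the separated molecules in the gas phase, always with the saddle point and the minima on both sides as optimised at B3LYP-D3(BJ)/def2-SVP, comes to 9.8 kcal/mol at B3LYP-D3(BJ)/def2-SVP, 13.6 kcal/mol at M06-2X/6-31G(d), 12.4 kcal/mol at PBE0-D3(BJ)/def2-TZVP, 14.9 kcal/mol at ωB97X-D/6-311+G(d,p) and 14.6 kcal/mol at ωB97M-V/def2-TZVP. Against the geometry's own level, in electronic energy in the gas phase, the change from B3LYP-D3(BJ)/def2-SVP to ωB97X-D/6-311+G(d,p)//B3LYP-D3(BJ)/def2-SVP raises the barrier, counted from the separated molecules, by 5.1 kcal/mol.

Solvent models come at the end. Going from the gas phase to the SMD (solvation model based on density) continuum model of toluene at B3LYP-D3(BJ)/def2-SVP, in electronic energy, raises the barrier, counted from the separated molecules, by 1.2 kcal/mol. Going from the gas phase to the SMD (solvation model based on density) continuum model of acetonitrile at B3LYP-D3(BJ)/def2-SVP, in electronic energy, moves the barrier, counted from the separated molecules, by 1.0 kcal/mol, which counts as about the same.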